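How high is the barrier of this step, and how far does the number differ from one level of theory to another?

Start with the drawing, and read the groups straight off it: `COC[C:9]#[N+:10][CH-:8]/[CH:6]=[C:3](/C)[CH3:1]>>COC/[CH:9]=[N:10]/[CH:8]=[CH:6]\[C:3](C)=[CH2:1]`. On the left, C9 is the nitrile carbon: it carries a methoxymethyl group and is triply bonded to N10, which bears the positive charge. C8, next to N10, bears the negative charge and carries the vinyl unit, C6 doubly bonded to C3. C3 holds two methyl groups, and one of them is C1, with H1 on it. On the right, the former H1 is bonded to C9. So H1-C9 forms and H1-C1 breaks. C1-C3 rises to a double bond, C6-C8 rises to a double bond, C3-C6 drops to a single bond, and C9-N10 drops to a double bond.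

The step drawn here, read from left to right, is a [1,6] shift of hydrogen from a methyl group, cis to the dipole on the far carbon of the vinyl group, to the nitrile carbon of a C-vinyl nitrile ylide, giving a 2-azatriene.

The saddle point and the minima on both sides were optimised at B3LYP-D3(BJ)/def2-SVP in gas phase, and every other level here is a single point on those structures. How high is the barrier at the geometry's own level? What does each other level give? How far does each of them stand from the geometry's own value?

What follows is electronic energy at B3LYP-D3(BJ)/def2-SVP in the gas phase, with each barrier counted from the reactant at its lowest located minimum, wherever nothing else is named. For the geometry's own level, the calculation arrives at a barrier of 13.3 kcal/mol at B3LYP-D3(BJ)/def2-SVP in the gas phase, in electronic energy, above the reactant at its lowest located minimum. The first single point brings a barrier of 16.2 kcal/mol at B3LYP/6-31G(d)//B3LYP-D3(BJ)/def2-SVP in the gas phase, in electronic energy, above the reactant at its lowest located minimum. Next comes a barrier of 13.5 kcal/mol at ωB97X-D/def2-SVP//B3LYP-D3(BJ)/def2-SVP in the gas phase, in electronic energy, above the reactant at its lowest located minimum. The same saddle point then carries a barrier of 14.7 kcal/mol at ωB97X-D/6-311+G(d,p)//B3LYP-D3(BJ)/def2-SVP in the gas phase, in electronic energy, above the reactant at its lowest located minimum. The remaining single point yields a barrier of 16.3 kcal/mol at M06-2X/6-311+G(d,p)//B3LYP-D3(BJ)/def2-SVP in the gas phase, in electronic energy, above the reactant at its lowest located minimum.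

Now the product, taken in the same order of levels. The step from reactant to product comes out with a -20.5 kcal/mol reaction energy at B3LYP-D3(BJ)/def2-SVP in the gas phase, in electronic energy, between the reactant and the product, each at its lowest located minimum. The first single point brings a -20.6 kcal/mol reaction energy at B3LYP/6-31G(d)//B3LYP-D3(BJ)/def2-SVP in the gas phase, in electronic energy, between the reactant and the product, each at its lowest located minimum. After it stands a -21.9 kcal/mol reaction energy at ωB97X-D/def2-SVP//B3LYP-D3(BJ)/def2-SVP in the gas phase, in electronic energy, between the reactant and the product, each at its lowest located minimum. Then comes a -23.2 kcal/mol reaction energy at ωB97X-D/6-311+G(d,p)//B3LYP-D3(BJ)/def2-SVP in the gas phase, in electronic energy, between the reactant and the product, each at its lowest located minimum. The remaining single point yields a -23.5 kcal/mol reaction energy at M06-2X/6-311+G(d,p)//B3LYP-D3(BJ)/def2-SVP in the gas phase, in electronic energy, between the reactant and the product, each at its lowest located minimum.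

Back to the saddle point, and to each single point set against the geometry's own level. To begin with, going from B3LYP-D3(BJ)/def2-SVP to B3LYP/6-31G(d)//B3LYP-D3(BJ)/def2-SVP, in electronic energy in the gas phase, raises the barrier, counted from the reactant at its lowest located minimum, by 2.9 kcal/mol. For the next pair, going from B3LYP-D3(BJ)/def2-SVP to ωB97X-D/def2-SVP//B3LYP-D3(BJ)/def2-SVP, in electronic energy in the gas phase, moves the barrier, counted from the reactant at its lowest located minimum, by 0.2 kcal/mol: the two values count as about the same. Then, going from B3LYP-D3(BJ)/def2-SVP to ωB97X-D/6-311+G(d,p)//B3LYP-D3(BJ)/def2-SVP, in electronic energy in the gas phase, raises the barrier, counted from the reactant at its lowest located minimum, by 1.4 kcal/mol. And for the remaining pair, going from B3LYP-D3(BJ)/def2-SVP to M06-2X/6-311+G(d,p)//B3LYP-D3(BJ)/def2-SVP, in electronic energy in the gas phase, raises the barrier, counted from the reactant at its lowest located minimum, by 3.0 kcal/mol.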